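`Cl[C:7]#[N+:6][O-:2].COc1ccc(C[C:1]#[CH:5])cc1`

The ring in which the bonds change has five atoms, C7, N6, O2, C5 and C1, and the reaction that closes it is drawn as `Cl[C:7]#[N+:6][O-:2].COc1ccc(C[C:1]#[CH:5])cc1>>COc1ccc(C[c:1]2[c:7](Cl)[n:6][o:2][cH:5]2)cc1`. On the left, `[O-:2][N+:6]#[C:7]Cl` carries chlorine on C7; C7 and N6 share a triple bond, N6 bears a positive formal charge, and O2 bears a negative one. Its partner `[CH:5]#[C:1]Cc1ccc(OC)cc1` ends in a triple bond between C1 and C5. C5 bears hydrogen, and C1 bears a methylene group joined to a benzene ring with a methoxy group in the para position. On the right, C7 is bonded to C1 and O2 to C5, so two bonds form, C7-C1 and O2-C5. The product holds a five-membered ring, with chlorine still on C7, hydrogen still on C5 and the methylene group still on C1.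

The step drawn here, read from left to right, is a 1,3-dipolar cycloaddition of a nitrile oxide to an alkyne.

How high is the saddle point between the two molecules and this ring? And when that height is quoted, which number is meant: how far does it move with the kind of energy, and with the treatment of the vibrations and the standard state of a free energy?

What follows is electronic energy at ωB97M-V/def2-TZVP on geometries from B3LYP-D3(BJ)/def2-SVP in the gas phase wherever nothing else is named, with each barrier counted from the separated molecules. For the bare saddle point, the calculation gives a barrier in electronic energy above the separated molecules at ωB97M-V/def2-TZVP//B3LYP-D3(BJ)/def2-SVP in the gas phase that comes to 10.1 kcal/mol.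

The first correction brings in the zero-point vibrations, and the step then has a barrier in electronic energy with zero-point energy above the separated molecules at ωB97M-V/def2-TZVP//B3LYP-D3(BJ)/def2-SVP in the gas phase that comes to 10.9 kcal/mol. As a shift, going from electronic energy to electronic energy with zero-point energy at B3LYP-D3(BJ)/def2-SVP in the gas phase moves the barrier, counted from the separated molecules, by 0.8 kcal/mol, which counts as about the same. Thermal terms come next, and they lead to a barrier in enthalpy above the separated molecules at ωB97M-V/def2-TZVP//B3LYP-D3(BJ)/def2-SVP in the gas phase that comes to 10.0 kcal/mol. Seen as a correction, going from electronic energy to enthalpy at B3LYP-D3(BJ)/def2-SVP in the gas phase moves the barrier, counted from the separated molecules, by 0.1 kcal/mol, which counts as about the same.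

The step then moves on to free energy, where it has a barrier in free energy (harmonic, 1 atm) above the separated molecules at ωB97M-V/def2-TZVP//B3LYP-D3(BJ)/def2-SVP in the gas phase that comes to 24.7 kcal/mol. Here the correction is of another size: going from electronic energy to free energy (harmonic, 1 atm) at B3LYP-D3(BJ)/def2-SVP in the gas phase raises the barrier, counted from the separated molecules, by 14.6 kcal/mol.

Vibrations of the lowest frequencies can be treated in a second way. That treatment leads to a barrier in free energy (low modes after Grimme, 1 atm) above the separated molecules at ωB97M-V/def2-TZVP//B3LYP-D3(BJ)/def2-SVP in the gas phase that comes to 24.0 kcal/mol. As a shift, going from electronic energy to free energy (low modes after Grimme, 1 atm) at B3LYP-D3(BJ)/def2-SVP in the gas phase raises the barrier, counted from the separated molecules, by 13.9 kcal/mol.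

One choice remains. For a free energy of dissolved molecules, the standard state is a fixed molar concentration of each species, in place of a fixed pressure. On that footing the step has a barrier in free energy (harmonic, 1 M) above the separated molecules at ωB97M-V/def2-TZVP//B3LYP-D3(BJ)/def2-SVP in the gas phase that comes to 22.8 kcal/mol. The matching correction reads as follows in words of the shift: going from electronic energy to free energy (harmonic, 1 M) at B3LYP-D3(BJ)/def2-SVP in the gas phase raises the barrier, counted from the separated molecules, by 12.7 kcal/mol. The second treatment of the vibrations, on the same footing, leads to a barrier in free energy (low modes after Grimme, 1 M) above the separated molecules at ωB97M-V/def2-TZVP//B3LYP-D3(BJ)/def2-SVP in the gas phase that comes to 22.1 kcal/mol. As a shift, going from electronic energy to free energy (low modes after Grimme, 1 M) at B3LYP-D3(BJ)/def2-SVP in the gas phase raises the barrier, counted from the separated molecules, by 12.0 kcal/mol.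

Where does the step lead? It has a reaction energy in electronic energy between the minima at the two ends of the path at B3LYP-D3(BJ)/def2-SVP in the gas phase that comes to -84.3 kcal/mol. It also has a reaction energy in electronic energy between the minima at the two ends of the path at ωB97M-V/def2-TZVP//B3LYP-D3(BJ)/def2-SVP in the gas phase that comes to -89.2 kcal/mol.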